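`[CH2:5]=[N+:9]=[N-:3].CC(=O)[C:8](C)=[CH2:7]>>CC(=O)[C@:8]1(C)[N:3]=[N:9][CH2:5][CH2:7]1`

`[CH2:5]=[N+:9]=[N-:3].C[C:8]([N+](=O)[O-])=[CH2:7]>>C[C@@:8]1([N+](=O)[O-])[N:3]=[N:9][CH2:5][CH2:7]1`

As drawn, from left to right, either reaction is a 1,3-dipolar cycloaddition of a diazo compound to an alkene.

One swap separates the two structures: the group on C8 is acetyl in the acetyl member and nitro in the nitro member. The other partner is diazomethane in both, with C5 as its methylene end, N9 in the middle carrying the formal plus charge, and N3 at the terminus carrying the formal minus charge. The alkene has its double bond between C7 and C8: C7 is a bare methylene end, and C8 carries a methyl beside the swapped group. In both members C5-C7 forms and N3-C8 forms. Nothing breaks outright: C5-N9 drops to a single bond, and C7-C8 drops to a single bond. The swapped group therefore sits directly on a reacting atom, one that gains a bond. Each product is a neutral ring of five atoms, in the sequence C8, N3, N9, C5, C7, with a double bond between N3 and N9.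

At 1.0 kcal/mol or less a gap counts as too close to call; no structure is optimised anew in the solvent model: the geometries are the gas-phase ones; a barrier means, for both members, the height above the separated molecules; the kind of energy and the level stay the same throughout: electronic energy, at B3LYP-D3(BJ)/def2-SVP.

For the acetyl member the barrier in the gas phase is 7.1 kcal/mol, for the nitro member it is 5.6 kcal/mol: the nitro member has the lower one, by 1.5 kcal/mol.

The acetyl member comes to a barrier of 6.8 kcal/mol in a conductor-like polarizable continuum model of acetonitrile, the nitro member to one of 3.5 kcal/mol: the nitro member has the lower one, by 3.3 kcal/mol.

Going from the gas phase to the conductor-like model of acetonitrile, the barrier of the acetyl member moves by -0.3 kcal/mol, that of the nitro member by -2.1 kcal/mol; with its sign, as the nitro member's barrier less the acetyl member's, the gap reads -1.5 kcal/mol and then -3.3 kcal/mol: a move of 1.8 kcal/mol.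

Over 120 counted pairs, made of 137 reactions of this class, the sizes of the moves have these medians: 0.8 kcal/mol for a barrier, 0.5 kcal/mol for a gap; for eight of ten gaps the move is 1.1 kcal/mol or less; among the 100 pairs with a called gap in the gas phase the order is the same in the conductor-like model of acetonitrile for 95, the other way round for none and too close to call for 5; the count holds this pair too.

For a further pair of this class, the gap in the gas phase carries over to the conductor-like model of acetonitrile as it is, within 1.1 kcal/mol in eight cases of ten; against a gap's 0.5 kcal/mol, a barrier's own median move is 0.8 kcal/mol: more, but not twice as much; what is counted is how the change of medium carries through a pair, not the error of the continuum model.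

With 1.8 kcal/mol, the move of this pair's gap lies beyond the 1.1 kcal/mol that eight of ten keep; the nitro member has the lower barrier in the gas phase and in the conductor-like model of acetonitrile alike: the order holds.

How often such an estimate holds was counted on some computed cases of the class; for further cases it may hold less often.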